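The first thing a reader of the structures meets is this step: `CC[N:2](C)/[CH:8]=[CH:5]\C(N)=O>>CC[N@@+:2]1(C)[C@@H:5](C(N)=O)[CH-:8]1`. The forecaster thought that the lone pair of N2 would swing onto the far alkene carbon C5 in an intramolecular closure. As drawn, N2 carries an ethyl group and a methyl group, C5 carries the amide group, and C8 lies between N2 and C5. In the drawn product N2, C8 and C5 make a three-membered ring, with a formal positive charge on N2 and a formal negative charge on C8. The bond N2-C5 forms, and C8-C5 drops to a single bond.

How hard should this closure be? The forecaster reasoned that the product would carry opposite charges on directly bonded atoms inside a small ring, with no solvent to help. It argued that the amide group on C5 would lose its conjugation and would give the negative charge on C8 no stabilization. The forecaster concluded that the product would lie very high above the reactant. It expected a barrier close to the full reaction energy, in the range for forming an unstabilized and unsolvated pair of charges.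

Where on the path should the saddle point stand? The forecaster reasoned that a product so high in energy should closely resemble the transition state, which would then be late. It expected N2-C5 at the saddle point to be already close to a stretched single bond.

What kind of path does the calculation find? The path has a single stage, with a single imaginary frequency of 733i cm-1.

How high does it climb? The level is B3LYP-D3(BJ)/def2-SVP in the gas phase and the energies are given in electronic energy, unless something else is named; a barrier is counted from the minimum at the reactant end of the path. The overall change comes out as a reaction energy in electronic energy between the minima at the two ends of the path at B3LYP-D3(BJ)/def2-SVP in the gas phase that comes to 62.5 kcal/mol. The climb comes out as an 84.5 kcal/mol barrier in electronic energy above the minimum at the reactant end of the path at M06-2X/def2-TZVP//B3LYP-D3(BJ)/def2-SVP in the gas phase. A further estimate of the climb is an 83.5 kcal/mol barrier in electronic energy above the minimum at the reactant end of the path at ωB97M-V/def2-TZVP//B3LYP-D3(BJ)/def2-SVP in the gas phase. Last of the three stands an 86.5 kcal/mol barrier in electronic energy above the minimum at the reactant end of the path at B3LYP-D3(BJ)/def2-SVP in the gas phase. The blind forecast of 60.0 kcal/mol for the barrier in electronic energy above the minimum at the reactant end of the path at B3LYP-D3(BJ)/def2-SVP in the gas phase lies 26.5 kcal/mol under the calculated value.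

How long is the new bond on the way to closing? The path ends with N2-C5 at 1.49 Å at the product end of the path. The optimised structure at the top of the climb has N2-C5 at 1.79 Å at the transition state. The forecast of 1.75 Å for N2-C5 is 0.04 Å shorter than the calculated value and counts as a hit.

What happens to the atoms of that bond, and to the bonds around them? By bond order is meant the Wiberg bond order in the IAO basis, by charge the IAO charge. On the carbon end of the new bond the calculation has C5 with a charge of -0.34 e at the reactant end of the path, then C5 with a charge of -0.03 e at the transition state. On the nitrogen end stands N2 with a charge of -0.13 e at the reactant end of the path, then N2 with a charge of -0.03 e at the transition state.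

How far have the bonds come? The three bonds of the ring show a bond order of 0.58 for N2-C5, a bond order of 1.28 for C8-C5 and a bond order of 0.99 for N2-C8. N2-C5 has made 59% of its change in bond order. The blind forecast that the transition state would be late does not hold: the transition state is central. With the geometries unchanged, a better level, ωB97M-V/def2-TZVP, gives this step a reaction energy of +55.1 kcal/mol.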